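What the forecaster could see was the pair of drawn structures, the list of bonds that change, and the method to be used; what it could not see was any energy, any distance, or any other number of the calculation. The reactant is `C[CH2:8][N:9]1[CH2:1][C@H]1C`, a three-membered ring of one nitrogen and two carbons, with an ethyl group on the nitrogen N9 and a methyl group on one ring carbon. The other ring carbon is C1, and it carries H1. The carbon of the ethyl group that is attached to N9 is C8, and it carries H8. C1 and C8 are not bonded to each other; both are bonded to N9. In the labelled form the step is `C[C@H]1[N:9]([CH2:8]C)[CH2:1]1>>C[C@H]1[N+:9]([CH-:8]C)=[CH:1]1.[H][H]`. C8-H8 breaks, C1-H1 breaks, and H8-H1 forms, so that dihydrogen leaves. The product `C[CH-:8][N+:9]1=[CH:1][C@H]1C` is drawn with a positive formal charge on N9, a double bond from N9 to C1 inside the ring, and a negative formal charge on C8. The reacting atoms H8, C8, N9, C1 and H1 form a ring of five atoms at the transition state.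

From these structures the forecaster reasoned toward a barrier by way of the product. The forecaster judged that nothing in the molecule would stabilise a species with separated charges of this kind. It reasoned that the methyl groups should help the cationic end slightly and should hurt the anionic end. The forecaster held that the product would therefore lie high above the reactant. It also argued that the two hydrogens start apart from each other and would have to swing toward each other while both bonds from carbon to hydrogen lengthen. With such an end point, the forecaster concluded that the transition state should look like the product. Both bonds from carbon to hydrogen were expected to be largely broken there, and the bond between the two hydrogens was expected to be close to that of free dihydrogen. The forecaster thought the barrier should stand only moderately above the energy of reaction.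

The geometry comes first. According to the calculation, the path has a single stage. At the reactant end it gives C8-H8 measuring 1.11 Å at the reactant end of the path and C1-H1 measuring 1.10 Å. The saddle point shows H8-H1 at 0.90 Å and C8-H8 at 2.01 Å and C1-H1 at 1.68 Å at the transition state, and the departing molecule ends with H8-H1 measuring 0.77 Å at the product end of the path. How far the bonds have changed needs a convention: the charges are IAO charges and the bond orders are of Wiberg's kind, in the IAO basis. By this count the calculation finds that the three forming and breaking bonds have made 73% of their change in bond order on average at the transition state. For the two bonds to H1, at the transition state, C1-H1 and H8-H1 are about equally far along. The bond between the ethyl carbon and nitrogen, drawn single on both sides, appears in the calculation as C8-N9 with a bond order of 1.39 at the transition state. The charges on the two hydrogens at the saddle point are given as H8 with a charge of -0.11 e and H1 with a charge of 0.02 e.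

The energies also need a convention: unless something else is named, an energy here is an electronic energy at B3LYP-D3(BJ)/def2-SVP in the gas phase, and a barrier is counted from the minimum at the reactant end of the path. Between reactant and products the calculation gives a reaction energy of 70.4 kcal/mol in electronic energy between the minima at the two ends of the path at B3LYP-D3(BJ)/def2-SVP in the gas phase. For the climb to the saddle point it gives an 80.5 kcal/mol barrier in electronic energy above the minimum at the reactant end of the path at B3LYP-D3(BJ)/def2-SVP in the gas phase.

The verdicts can then be taken item by item. On the height of the climb, the blind forecast of 98.0 kcal/mol for the barrier in electronic energy above the minimum at the reactant end of the path at B3LYP-D3(BJ)/def2-SVP in the gas phase came out 17.5 kcal/mol too high. On the distance between the two hydrogens, the blind forecast of 0.94 Å for H8-H1 at the transition state came out 0.04 Å too long, which counts as a hit. On the ring carbon and its hydrogen, the forecast of 1.58 Å for C1-H1 came out 0.10 Å too short, which counts as a hit. On the place of the saddle point along the path, the blind forecast that the transition state would be late holds: the transition state is late. With the geometries unchanged, a better level, ωB97M-V/def2-TZVP, gives this step a barrier of 89.7 kcal/mol and a reaction energy of +77.9 kcal/mol.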